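We begin with the ring of atoms in which the bonds change, and we read it from the reaction as drawn: `CO/[CH:9]=[CH:4]\[CH:7]=[CH2:3].CCOC(=O)[C:2]#[CH:6]>>CCOC(=O)[C:2]1=[CH:6][C@H:9](OC)[CH:4]=[CH:7][CH2:3]1`. At the saddle point the reacting atoms form a ring of six, running C3, C7, C4, C9, C6, C2. Let us walk round the drawing slowly. One molecule on the left has C9 carrying the methoxy group and double-bonded to C4; C4 is joined to C7, and C7 is double-bonded to the methylene end, C3. The other molecule has C2 carrying the ester group and triple-bonded to C6, and C6 bears a hydrogen. On the right, C3-C2 and C9-C6 are new bonds. C4-C9 drops to a single bond, C3-C7 drops to a single bond, and C7-C4 rises to a double bond. C2-C6, drawn triple on the left, is drawn double on the right.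

The step drawn here, read from left to right, is a Diels-Alder reaction with an alkyne as the dienophile. Turning an acyl group about its bond to the alkyne carbon can give more than one saddle point, and only one of them is given here, so its barrier is not shown to be the lowest; in a check of twelve reactions of ester and ketone alkynes (b3lyp-d3bj with def2-svp, three starts each, one group turned) two or three were found, the next about as high as the lowest on ten.

We take the saddle point and the minima on both sides as optimised at B3LYP-D3(BJ)/def2-SVP in the gas phase, and we call that the geometry's own level. Every other level on our board is a single point on those same structures. Two questions stand open. How high is this saddle point, and how much energy separates the two sides of the step? And how far do those numbers differ from level to level?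

From here on, unless the sentence names something else, read every energy as electronic energy at B3LYP-D3(BJ)/def2-SVP in the gas phase and every barrier as measured from the separated molecules. We start with the geometry's own level. For the climb to the saddle point the calculation gives a barrier of 15.0 kcal/mol at B3LYP-D3(BJ)/def2-SVP in the gas phase, in electronic energy, above the separated molecules. For the whole step we write down a -66.9 kcal/mol reaction energy at B3LYP-D3(BJ)/def2-SVP in the gas phase, in electronic energy, between the separate, relaxed molecules of the two sides.

Now we take the names one after another. Next on the board is B3LYP/def2-SVP, whose name lacks the dispersion term. That single point yields a barrier of 24.9 kcal/mol at B3LYP/def2-SVP//B3LYP-D3(BJ)/def2-SVP in the gas phase, in electronic energy, above the separated molecules. The step as a whole comes out as a -59.3 kcal/mol reaction energy at B3LYP/def2-SVP//B3LYP-D3(BJ)/def2-SVP in the gas phase, in electronic energy, between the separate, relaxed molecules of the two sides. As for the dispersion term, at B3LYP-D3(BJ)/def2-SVP, in electronic energy, the D3(BJ) dispersion term lowers the barrier, counted from the separated molecules, by 9.9 kcal/mol.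

We keep the basis set and the dispersion term, and we change the functional: PBE0-D3(BJ)/def2-SVP. On the saddle point we now have a barrier of 13.3 kcal/mol at PBE0-D3(BJ)/def2-SVP//B3LYP-D3(BJ)/def2-SVP in the gas phase, in electronic energy, above the separated molecules. Across the whole step we have a -76.6 kcal/mol reaction energy at PBE0-D3(BJ)/def2-SVP//B3LYP-D3(BJ)/def2-SVP in the gas phase, in electronic energy, between the separate, relaxed molecules of the two sides. With B3LYP-D3(BJ)/def2-SVP as the reference, PBE0-D3(BJ)/def2-SVP//B3LYP-D3(BJ)/def2-SVP gives a barrier, counted from the separated molecules, that is 1.7 kcal/mol lower, in electronic energy in the gas phase.

One name remains on the board, with a basis set of its own. At the same saddle point we read a barrier of 20.9 kcal/mol at M06-2X/def2-TZVP//B3LYP-D3(BJ)/def2-SVP in the gas phase, in electronic energy, above the separated molecules. For the step as a whole we note a -63.3 kcal/mol reaction energy at M06-2X/def2-TZVP//B3LYP-D3(BJ)/def2-SVP in the gas phase, in electronic energy, between the separate, relaxed molecules of the two sides. With B3LYP-D3(BJ)/def2-SVP as the reference, M06-2X/def2-TZVP//B3LYP-D3(BJ)/def2-SVP gives a barrier, counted from the separated molecules, that is 5.9 kcal/mol higher, in electronic energy in the gas phase.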